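In the reaction `CCC[S:1][O:3][CH2:7][C:2]#[C:9]CC>>CCC[S@@:1]([C:9](CC)=[C:2]=[CH2:7])=[O:3]`, the molecule on the left carries a propyl group on S1 and an ethyl group on C9, and C7 is a methylene carbon between O3 and the alkyne carbon C2. The step drawn here, read from left to right, is a [2,3]-sigmatropic rearrangement of a propargylic sulfenate to an allenyl sulfoxide. The molecule on the left is an open chain: S1 is singly bonded to O3, O3 to C7 and C7 to C2, and a triple bond links C2 to C9. Its sulfur has two neighbours, the propyl carbon and O3. In the molecule on the right, S1 has three neighbours, the propyl carbon, O3 and C9, and is drawn with a defined configuration. O3 has S1 as its sole neighbour. C9 carries the ethyl group and is bonded to S1 and C2. C2 has two neighbours, C9 and C7, and C7 is a methylene end with two hydrogens. C9-S1 is the new bond, and it joins the two ends of the chain of S1, O3, C7, C2 and C9. C7-O3 is lost. S1-O3 rises to a double bond, C2-C7 rises to a double bond, and C9-C2, triple on the left, is drawn double on the right. The energies are electronic, in the gas phase; both levels are run on one set of geometries, from B3LYP-D3(BJ)/def2-SVP; reaction energies are differences between the reactant and the product, each at its lowest located minimum. For this step the calculation gives a reaction energy of 6.2 kcal/mol at B3LYP-D3(BJ)/def2-SVP and of -5.1 kcal/mol at B3LYP-D3(BJ)/def2-TZVP; the shift is -11.3 kcal/mol; so the reaction energy changes sign with the level. Within the class, over 89 counted steps, the same change of level shifts the reaction energy by -11.8 kcal/mol in the median, by -12.8 kcal/mol to -11.3 kcal/mol in eight of ten; this step is among those counted and lies at the upper end of that span. For a further step of this class, the estimate of the reaction energy at B3LYP-D3(BJ)/def2-TZVP is the value at B3LYP-D3(BJ)/def2-SVP less 11.8 kcal/mol, allowing 1.0 kcal/mol (how far the span above reaches from its median); such a margin covers the move from one level to the other and says nothing of the error left at the second. On this step: 6.2 kcal/mol less 11.8 kcal/mol gives -5.6 kcal/mol; the calculation at B3LYP-D3(BJ)/def2-TZVP has -5.1 kcal/mol, 0.5 kcal/mol away, inside the margin.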